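`Cl[C:2]#[N+:4][N-:9]c1ccccc1.COC(OC)[C:8]#[CH:7]>>COC(OC)[c:8]1[n:9](-c2ccccc2)[n:4][c:2](Cl)[cH:7]1`

`Cl[C:2]#[N+:4][N-:9]c1ccccc1.Clc1ccc([C:8]#[CH:7])cc1>>Clc1ccc(-[c:8]2[n:9](-c3ccccc3)[n:4][c:2](Cl)[cH:7]2)cc1`

The pair shown is made of two reactions of a single class: from left to right as drawn, a 1,3-dipolar cycloaddition of a nitrile imine to an alkyne each time.

Common to the dimethoxymethyl member and the 4-chlorophenyl member is the nitrile imine on the left-hand side: C2 carries a chlorine atom and a triple bond to N4, N4 bears a formal positive charge, and N9, with a formal negative charge, carries the phenyl ring. Beside it stands a terminal alkyne, with a hydrogen atom on C7 and a triple bond between C7 and C8. The right-hand side of each reaction is a single molecule, a pyrazole whose five-membered ring runs through C2, N4, N9, C8 and C7. This ring contains two new bonds, C2-C7 and N9-C8, which the left-hand side lacks. Gone are the triple bonds of C2-N4 and C7-C8, each of which is a ring bond on the right-hand side, and the formal charges on N4 and N9. The one group that is changed stands on C8. In the dimethoxymethyl member it is a carbon atom bearing two methoxy groups; in the 4-chlorophenyl member it is a benzene ring with a chlorine atom para to its point of attachment. On both sides of each reaction, the group is bonded directly to C8, an atom whose bonds change; on the right-hand side, C8 stands between N9 and C7. The methoxy oxygen atoms and the chlorine atom of the group lie further off.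

Right-hand side less left-hand side, taken between the separate, relaxed molecules of the two sides: that is either member's reaction energy; the structures of reactants and products were optimised once, at B3LYP-D3(BJ)/def2-SVP, and their harmonic frequencies come from that level too; two reaction energies within 1.0 kcal/mol of each other are too close to call; otherwise the more negative one is named as the lower; the reaction energies compared come from the single level B3LYP-D3(BJ)/def2-SVP, for the gas phase; a molecule's zero-point-corrected energy takes in, beside the electronic energy, the energy that its harmonic vibrations keep at absolute zero.

In electronic energy the reaction energy of the dimethoxymethyl member is -115.6 kcal/mol and that of the 4-chlorophenyl member -111.7 kcal/mol: the dimethoxymethyl member is lower in reaction energy by 3.9 kcal/mol.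

In the zero-point-corrected energy the dimethoxymethyl member shows a reaction energy of -110.2 kcal/mol, the 4-chlorophenyl member one of -106.5 kcal/mol; the dimethoxymethyl member's reaction energy is the lower of the two, by 3.7 kcal/mol.

The difference, the 4-chlorophenyl member's reaction energy less the dimethoxymethyl member's, is itself a reaction energy: that of a formal exchange, the 4-chlorophenyl member's reaction run forwards and the dimethoxymethyl member's run backwards.

The step from electronic energy to the zero-point-corrected energy changes the reaction energy of the dimethoxymethyl member by +5.4 kcal/mol and that of the 4-chlorophenyl member by +5.2 kcal/mol; the difference was +3.9 kcal/mol and becomes +3.7 kcal/mol: a change of 0.2 kcal/mol.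

From 136 reactions of this class 114 pairs were formed and counted: a reaction energy shifts by 5.7 kcal/mol in the median, a difference by 0.2 kcal/mol (sizes only); eight in ten differences change by 0.3 kcal/mol at most; a lower member is named in electronic energy in 87 pairs; in the zero-point-corrected energy that member stays lower in 86, gives way in none, and the call is too close in 1; this pair was itself counted.

Looking ahead to the next pair of this class, take the difference in the zero-point-corrected energy to be its value in electronic energy: within 0.3 kcal/mol of that value eight times out of ten; in 86 of the 87 ranked pairs the lower member stays the same; one reaction energy alone shifts by 5.7 kcal/mol in the median, at least double the 0.2 kcal/mol of a difference; the accuracy of the harmonic treatment is not what these counts test.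

Held against that rule, this pair's difference changes by 0.2 kcal/mol, within the rule's 0.3 kcal/mol; and the dimethoxymethyl member keeps the lower reaction energy from electronic energy to the zero-point-corrected energy.

How often such an estimate holds was counted on some computed cases of the class; for further cases it may hold less often.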